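`[cH:7]1cc(O)nc[c:3]1[C:5]([N:2]([CH2:4]CN(C)C)[CH2:1][C@@H]1CN(CCC1)C1Cc2ccccc2C1)=[O:6]`

How high is the barrier to turning the C5-N2 bond in this molecule?

`[cH:7]1cc(O)nc[c:3]1[C:5]([N:2]([CH2:4]CN(C)C)[CH2:1][C@@H]1CN(CCC1)C1Cc2ccccc2C1)=[O:6]`

What happens here is a rotation about the carbon-nitrogen bond in a tertiary amide. The moving bond joins carbonyl carbon C5, which also bears O6 and C3 of a pyridine ring with a hydroxyl group opposite C3, to N2. On N2 sit C1, a methylene leading to a piperidine ring whose nitrogen carries an indane group, and C4, a methylene leading through a further methylene to a dimethylamino group. Structures and energies were obtained with a neural network potential named OrbMol v2. In the starting form C1 stands on the side of O6, and in the final form C4 does.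

The forecaster began at the moving bond, judging that donation of the nitrogen lone pair into the carbonyl gave it partial double-bond character. Working from the kind of step, the drawing and a short note on the start, with no number in view, it took N2 to be nearly planar at the start and reasoned that turning the bond would remove the donation, pyramidalise N2 and stretch the bond towards a single bond. It judged that a simple dialkyl amide of an aliphatic acid would carry a tall barrier in the gas phase, and that the aryl ring on C5 brought this down by competing with nitrogen for the carbonyl and through the strain of its twist in the planar amide. The electron-poor pyridine made the carbonyl more demanding and pushed the barrier up a little, but the hydroxyl opposite the attachment point donated back and roughly cancelled that effect. As C1 and C4 were methylene groups, it rated crowding in the planar form as moderate, and it took the relief of that strain at the saddle to trim the barrier a little. The pendant tertiary amines, it thought, could interact weakly with the ring, with only a minor effect. On those grounds it committed to a single figure for the barrier.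

The scale is gas-phase electronic energy, from the first minimum. The calculation answers the opening question with a saddle point 15.2 kcal/mol above the start. The path started from a single initial conformer. The end lies at 0.6 kcal/mol against the start, which counts as level.

C5-N2 is 1.43 Å at the top of the barrier, against 1.36 Å in the starting form and 1.36 Å in the final form. In the starting form the dihedral angle O6-C5-N2-C4 is about 175°, at the top of the barrier 110°, in the final form about 5°. The dihedral angle O6-C5-N2-C1 goes from about -5° in the starting form to -108° at the top of the barrier and to about -175° in the final form. At the top of the barrier C1 and C4 straddle the carbonyl plane and lean away from O6. In the starting form the total of the bond angles around N2 is 360°, at the top of the barrier about 350°, in the final form 360°. Just one of the two paths over the top was followed. The group joined through C4-N2 turns as well.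

The carbonyl and its ring come next. At the top of the barrier C5-O6 reads 1.21 Å; it is 1.22 Å in the starting form and 1.22 Å in the final form. C5-C3 runs from 1.50 Å through 1.49 Å at the top of the barrier to 1.50 Å. The twist about C5-C3 (zero when flat) goes from about 60° in the starting form to about 5° at the top of the barrier and to about 65° in the final form. The group joined through C5-C3 turns as well. OrbMol v2 mimics ωB97M-V in def2-TZVPD.

That leaves the forecast to be judged. For the barrier the guess came to 14.5 kcal/mol, 0.7 kcal/mol too low. On the axis at the saddle point the forecaster offered 1.44 Å, which is 0.01 Å too long.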